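The step `CN(C)C(=O)[C:1]1=[CH:2][CH2:6]C[CH2:7]1>>CN(C)C(=O)[C:1]1=[CH:7]C[CH:6]=[CH:2]1.[H][H]` starts from a five-membered ring with one carbon-carbon double bond, C2-C1. C1 carries the dimethylamide group through its carbonyl carbon, and C2 bears a single hydrogen. C6 is the ring methylene next to C2, C7 is the ring methylene next to C1, and one further methylene links C6 to C7. Each of these two labelled methylenes gives up one hydrogen: H6 comes from C6 and H7 from C7.

The step drawn here, read from left to right, is a loss of dihydrogen from a five-membered ring (a 1,4-elimination across the ring).

Reading the two sides against each other, one bond forms, H6-H7, and two break, H6-C6 and C7-H7. C6-C2 rises to a double bond, C1-C7 rises to a double bond, and C2-C1 drops to a single bond. The product ring holds two double bonds joined through C2-C1, and the unlabelled methylene stays between C6 and C7.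

The saddle point of this step and the minima on both sides were optimised at B3LYP-D3(BJ)/def2-SVP. Every other level named below is a single point on those geometries. How high is the saddle point above the reactant? What do the single points give for the same structures? How much energy separates the two sides?

What follows is electronic energy at B3LYP-D3(BJ)/def2-SVP in the gas phase wherever nothing else is named, with each barrier counted from the reactant at its lowest located minimum. The optimised saddle point carries a barrier in electronic energy above the reactant at its lowest located minimum at B3LYP-D3(BJ)/def2-SVP in the gas phase that comes to 60.7 kcal/mol. A single point on the same geometries brings a barrier in electronic energy above the reactant at its lowest located minimum at B3LYP-D3(BJ)/6-31G(d)//B3LYP-D3(BJ)/def2-SVP in the gas phase that comes to 63.7 kcal/mol. Two single points remain, and they share one functional and differ in basis set. One of them returns a barrier in electronic energy above the reactant at its lowest located minimum at ωB97X-D/6-311+G(d,p)//B3LYP-D3(BJ)/def2-SVP in the gas phase that comes to 66.3 kcal/mol. The other returns a barrier in electronic energy above the reactant at its lowest located minimum at ωB97X-D/def2-TZVP//B3LYP-D3(BJ)/def2-SVP in the gas phase that comes to 66.0 kcal/mol.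

Now the two sides of the step, with dihydrogen and the ring product taken apart from each other. The calculation assigns the step a reaction energy of 33.3 kcal/mol in electronic energy between the separate, relaxed molecules of the two sides at B3LYP-D3(BJ)/def2-SVP in the gas phase. The next single point assigns it a reaction energy of 33.9 kcal/mol in electronic energy between the separate, relaxed molecules of the two sides at B3LYP-D3(BJ)/6-31G(d)//B3LYP-D3(BJ)/def2-SVP in the gas phase. The remaining two assign it a reaction energy of 35.2 kcal/mol in electronic energy between the separate, relaxed molecules of the two sides at ωB97X-D/6-311+G(d,p)//B3LYP-D3(BJ)/def2-SVP in the gas phase and a reaction energy of 34.5 kcal/mol in electronic energy between the separate, relaxed molecules of the two sides at ωB97X-D/def2-TZVP//B3LYP-D3(BJ)/def2-SVP in the gas phase.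

How far apart do the barriers lie, level by level? Taking the single points in the same order, set against B3LYP-D3(BJ)/def2-SVP, B3LYP-D3(BJ)/6-31G(d)//B3LYP-D3(BJ)/def2-SVP raises the barrier, counted from the reactant at its lowest located minimum, by 2.9 kcal/mol, both in electronic energy in the gas phase. Next, set against B3LYP-D3(BJ)/def2-SVP, ωB97X-D/6-311+G(d,p)//B3LYP-D3(BJ)/def2-SVP raises the barrier, counted from the reactant at its lowest located minimum, by 5.5 kcal/mol, both in electronic energy in the gas phase. Finally, set against B3LYP-D3(BJ)/def2-SVP, ωB97X-D/def2-TZVP//B3LYP-D3(BJ)/def2-SVP raises the barrier, counted from the reactant at its lowest located minimum, by 5.3 kcal/mol, both in electronic energy in the gas phase.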